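`[N-:1]=[N+:5]=[O:3].CC(=O)[C:7]1=[CH:2]CCCC1`

Bonds to track: O3-C2 forms and N1-C7 forms. Those are the only two new bonds, and nothing is drawn as broken. The partners are `[N-:1]=[N+:5]=[O:3]` and `CC(=O)[C:7]1=[CH:2]CCCC1`; the product is `CC(=O)[C@:7]12CCCC[C@H:2]1[O:3][N:5]=[N:1]2`. In the three-atom partner N5 is the middle atom, with N1 and O3 as its ends. In the enone, C7 carries the acetyl group and C2 is the ring carbon with one hydrogen next to it. C2-C7 drops to a single bond, and O3-N5 drops to a single bond as well. In the product a new five-membered ring shares the C2-C7 edge with the six-membered carbocycle.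

At the saddle point the reacting atoms form a ring of five atoms, and the acetyl carbonyl group is s-cis to the reacting C2-C7 double bond. All geometries come from B3LYP-D3(BJ)/def2-SVP; every other level is a single point on them.

What I want to keep for later: how high is the barrier, and how does the number differ from one level to another on the same structures? Convention for these notes: unless something else is named, an energy here is an electronic energy at B3LYP-D3(BJ)/def2-SVP in the gas phase, and a barrier is counted from the separated molecules.

At the geometry's own level the calculation gives a 24.9 kcal/mol barrier in electronic energy above the separated molecules at B3LYP-D3(BJ)/def2-SVP in the gas phase. The energy balance of the step is a -3.9 kcal/mol reaction energy in electronic energy between the separate, relaxed molecules of the two sides at B3LYP-D3(BJ)/def2-SVP in the gas phase.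

Now the full row of barriers: on the geometries optimised at B3LYP-D3(BJ)/def2-SVP, the saddle point's and those of the minima on both sides, the barrier in electronic energy above the separated molecules in the gas phase comes to 24.9 kcal/mol at B3LYP-D3(BJ)/def2-SVP, 31.7 kcal/mol at B3LYP/def2-SVP, 25.4 kcal/mol at PBE0-D3(BJ)/def2-SVP, 28.9 kcal/mol at PBE0-D3(BJ)/def2-TZVP, 29.1 kcal/mol at ωB97X-D/def2-SVP and 33.7 kcal/mol at ωB97X-D/def2-TZVP.

Shifts, one level at a time. Same name without the added term: set against B3LYP-D3(BJ)/def2-SVP, B3LYP/def2-SVP//B3LYP-D3(BJ)/def2-SVP raises the barrier, counted from the separated molecules, by 6.8 kcal/mol, both in electronic energy in the gas phase. The reaction energy there is a 2.6 kcal/mol reaction energy in electronic energy between the separate, relaxed molecules of the two sides at B3LYP/def2-SVP//B3LYP-D3(BJ)/def2-SVP in the gas phase.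

Next name, keeping the basis set: set against B3LYP-D3(BJ)/def2-SVP, PBE0-D3(BJ)/def2-SVP//B3LYP-D3(BJ)/def2-SVP moves the barrier, counted from the separated molecules, by 0.5 kcal/mol, which counts as about the same, both in electronic energy in the gas phase. With the other basis set, set against B3LYP-D3(BJ)/def2-SVP, PBE0-D3(BJ)/def2-TZVP//B3LYP-D3(BJ)/def2-SVP raises the barrier, counted from the separated molecules, by 4.0 kcal/mol, both in electronic energy in the gas phase. The two reaction energies are a -8.5 kcal/mol reaction energy in electronic energy between the separate, relaxed molecules of the two sides at PBE0-D3(BJ)/def2-SVP//B3LYP-D3(BJ)/def2-SVP in the gas phase and a -5.6 kcal/mol reaction energy in electronic energy between the separate, relaxed molecules of the two sides at PBE0-D3(BJ)/def2-TZVP//B3LYP-D3(BJ)/def2-SVP in the gas phase.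

Third name, same order of basis sets: set against B3LYP-D3(BJ)/def2-SVP, ωB97X-D/def2-SVP//B3LYP-D3(BJ)/def2-SVP raises the barrier, counted from the separated molecules, by 4.1 kcal/mol, both in electronic energy in the gas phase. Then set against B3LYP-D3(BJ)/def2-SVP, ωB97X-D/def2-TZVP//B3LYP-D3(BJ)/def2-SVP raises the barrier, counted from the separated molecules, by 8.8 kcal/mol, both in electronic energy in the gas phase. The reaction energies for this pair come out as a -8.4 kcal/mol reaction energy in electronic energy between the separate, relaxed molecules of the two sides at ωB97X-D/def2-SVP//B3LYP-D3(BJ)/def2-SVP in the gas phase and a -3.6 kcal/mol reaction energy in electronic energy between the separate, relaxed molecules of the two sides at ωB97X-D/def2-TZVP//B3LYP-D3(BJ)/def2-SVP in the gas phase.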